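How does an open chain with a ketene at one end turn into a ring, and how high is the climb?

Begin at the reactant end of the path, with the open chain on the left of this reaction: `O=[C:7]=[CH:4]/[CH:1]=[CH:9]\[CH:2]=[CH:8]\Oc1ccccc1>>O=[C:7]1[CH:4]=[CH:1][CH:9]=[CH:2][C@H:8]1Oc1ccccc1`. C7 is the ketene carbon: it carries the oxygen by a double bond and is joined to C4 by another double bond. From C4 the chain runs on through C1, C9 and C2 to C8, with C1-C9 and C2-C8 drawn as double bonds and C4-C1 and C9-C2 drawn as single bonds. C8 is the other end of the chain, and it carries a hydrogen and the phenoxy group, attached through its oxygen.

Now read the right side of the drawing. C7 and C8 are joined, so a ring closes, and the molecule on the right holds a six-membered ring with a ketone carbon at C7. C7-C8 is the one new bond, and no bond breaks. C4-C1 rises to a double bond, and C9-C2 rises to a double bond. C7-C4, C1-C9 and C2-C8 each drop to a single bond. The phenoxy group stays on C8 throughout.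

The step drawn here, read from left to right, is a six-electron ring closure of a dienylketene to a cyclohexa-2,4-dienone.

The drawing tells us which bonds change; the path is what remains to be read. In how many stages does it run? The path runs in one stage.

We need two conventions for the numbers. The level is B3LYP-D3(BJ)/def2-SVP in the gas phase and the energies are given in electronic energy, unless something else is named; a barrier is counted from the minimum at the reactant end of the path. The bond orders are of Wiberg's kind, in the IAO basis.

Now take C7 and C8, the pair of atoms that the new bond joins. Keep your eye on the distance between them from here on. 4% into the stretch of the path in which the bonds change, the electronic energy at B3LYP-D3(BJ)/def2-SVP in the gas phase stands at 3.7 kcal/mol above the minimum at the reactant end of the path; C7-C8 is 2.50 Å long (bond order 0.08).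

Where on the path does the transition state lie? The transition state lies at 42% of the stretch of the path in which the bonds change, and judged by how far the bond changes have come, the transition state is early.

How high is the barrier there? The calculation finds a barrier in electronic energy above the minimum at the reactant end of the path at B3LYP-D3(BJ)/def2-SVP in the gas phase that comes to 8.0 kcal/mol. Beside it stands a barrier in electronic energy above the minimum at the reactant end of the path at ωB97M-V/def2-TZVP//B3LYP-D3(BJ)/def2-SVP in the gas phase that comes to 11.7 kcal/mol.

And where does C7-C8 reach the middle of its change? C7-C8 reaches half of its change at 55% of the stretch of the path in which the bonds change.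

Stay with C7 and C8 on the descent toward the ring. 75% into the stretch of the path in which the bonds change, the electronic energy at B3LYP-D3(BJ)/def2-SVP in the gas phase stands at 3.0 kcal/mol below the minimum at the reactant end of the path; C7-C8 is 1.84 Å long (bond order 0.71).

Note that the point at 75% of that stretch is not the path's end: its energy stands 16.6 kcal/mol above the minimum at the product end of the path. The step as a whole comes out with a reaction energy in electronic energy between the minima at the two ends of the path at B3LYP-D3(BJ)/def2-SVP in the gas phase that comes to -19.6 kcal/mol.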